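Let us start at the left edge of the board, with the two molecules still whole. On one side we have `C[C:7](O)=[O:2]`, an acid whose carbon C7 carries a methyl group, a hydroxyl group and the doubly bonded oxygen O2. On the other side we have `C[CH:9]=[O:1]`, an aldehyde whose carbon C9 carries a methyl group, a hydrogen and the doubly bonded oxygen O1. The product we draw on the right is `C[C@H:9]1[O:1][C@@:7](C)(O)[O:2]1`, a ring of four atoms in which carbons and oxygens alternate.

We read the bookkeeping straight off the drawings. C7-O1 forms. O2-C9 forms. C7-O2 drops to a single bond, and C9-O1 drops to a single bond as well. The hydroxyl group stays on C7 and both methyl groups stay where they are, so nothing else needs an arrow. The reacting atoms C7, O2, C9 and O1 make up a ring of four atoms at the transition state.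

What do we want to know as we walk along the path? Does it pass through any resting place, or does it go through in a single sweep? Where in the stretch of changing bonds does the top lie? How high is that top? And where does each of the two new bonds stand at the points we stop at?

Two conventions go on the board, once. For the bonds, by bond order is meant the Wiberg bond order in the IAO basis. For the energies, barriers are counted from the complex of the two partners; unless something else is named they are given in electronic energy, in the gas phase, at B3LYP-D3(BJ)/def2-SVP.

On the overall form of the path, the calculation gives a plain statement: the path runs in one stage.

Now we walk in from the reactant end and stop in the middle of the stretch. There we look at the two gaps across the ring, from the acid carbon to the aldehyde oxygen and from the acid oxygen to the aldehyde carbon. The calculation finds that at 50% of the stretch of the path in which the bonds change the electronic energy at B3LYP-D3(BJ)/def2-SVP in the gas phase is 44.7 kcal/mol above the complex of the two partners, with C7-O1 at 1.95 Å (bond order 0.28), O2-C9 at 1.75 Å (0.47).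

Is the top close by? According to the calculation, the transition state comes at 51% of the stretch of the path in which the bonds change. In terms of the bonds themselves, judged by how far the bond changes have come, the transition state is central.

How high is it, then? At the saddle point the calculation gives a barrier of 44.8 kcal/mol in electronic energy above the complex of the two partners at B3LYP-D3(BJ)/def2-SVP in the gas phase. On the same geometry, the second method gives a barrier of 42.3 kcal/mol in electronic energy above the complex of the two partners at ωB97M-V/def2-TZVP//B3LYP-D3(BJ)/def2-SVP in the gas phase.

For each new bond we can also ask where its own midpoint lies. The calculation finds that O2-C9 reaches half of its change at 50% of the stretch of the path in which the bonds change, and that C7-O1 reaches half of its change at 61% of that stretch.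

We move on across the top toward the product end and stop once again. The same two contacts are the thing to look at, now as edges of the ring we drew on the right, along with the energy. The calculation finds that at 77% of the stretch of the path in which the bonds change the electronic energy at B3LYP-D3(BJ)/def2-SVP in the gas phase is 33.9 kcal/mol above the complex of the two partners, with C7-O1 at 1.74 Å (bond order 0.63), O2-C9 at 1.56 Å (0.79).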